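The two reactions as drawn: `[CH:4]#[N+:7][CH2-:8].CN(C)C(=O)[CH:3]=[CH2:6]>>CN(C)C(=O)[C@H:3]1[CH:4]=[N:7][CH2:8][CH2:6]1` and `[CH:4]#[N+:7][CH2-:8].COC(=O)[CH:3]=[CH2:6]>>COC(=O)[C@@H:3]1[CH:4]=[N:7][CH2:8][CH2:6]1`.

The pair shown is made of two reactions of a single class: each time, from left to right as drawn, a 1,3-dipolar cycloaddition of a nitrile ylide to an alkene.

One group separates the two structures: the dimethylcarbamoyl member carries a dimethylcarbamoyl group where the methoxycarbonyl member carries a methoxycarbonyl group. On the left-hand side of each reaction stand two separate molecules. One is the nitrile ylide, with a triple bond between C4 and N7, a formal plus charge on N7 and a formal minus charge on C8. The other is an alkene, with a double bond between C3 and C6 and the changed group on C3. On the right-hand side stands one molecule, built on a five-membered ring. Its ring atoms run C3, C4, N7, C8, C6. The bonds C4-C3 and C8-C6 are new on the right-hand side, and C3-C6 drops to a single bond. The triple bond between C4 and N7 is now a double bond, and the formal charges on N7 and C8 are gone. On both sides the changed group sits directly on C3, an atom whose bonds change, and is attached there through its carbonyl carbon. The atom that tells the two groups apart stands on that carbonyl carbon, two bonds from C3: the nitrogen of a dimethylamino group in the dimethylcarbamoyl member, the oxygen of a methoxy group in the methoxycarbonyl member.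

Which member has the lower, that is the more negative, reaction energy is said only for differences above 1.0 kcal/mol; the same structures, those optimised at B3LYP-D3(BJ)/def2-SVP, are used at both levels; for both members the reaction energy is taken between the separate, relaxed molecules of the two sides, right-hand side less left-hand side; the reaction energies compared are electronic ones, for the gas phase.

Taken at M06-2X/def2-TZVP, the reaction energy is -73.6 kcal/mol in the dimethylcarbamoyl member's case and -72.5 kcal/mol in the methoxycarbonyl member's; the two differ by 1.1 kcal/mol, with the dimethylcarbamoyl member the lower.

The dimethylcarbamoyl member has a reaction energy of -76.7 kcal/mol at ωB97M-V/def2-TZVP, the methoxycarbonyl member one of -75.6 kcal/mol: a difference of 1.1 kcal/mol, and the dimethylcarbamoyl member lies lower.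

The difference, the methoxycarbonyl member's reaction energy less the dimethylcarbamoyl member's, is what a formal exchange would cost or give: the methoxycarbonyl member's reaction forwards together with the dimethylcarbamoyl member's backwards.

The shifts from M06-2X/def2-TZVP to ωB97M-V/def2-TZVP are -3.1 kcal/mol (the dimethylcarbamoyl member) and -3.1 kcal/mol (the methoxycarbonyl member): the difference stays at +1.1 kcal/mol, the same to the tenth.

From 315 reactions of this class 328 pairs were formed and counted: 0.2 kcal/mol is the median size of a difference's change, 3.7 kcal/mol that of a reaction energy's shift; in eight pairs out of ten the change is 0.4 kcal/mol or less; ranking is possible at M06-2X/def2-TZVP for 211 pairs: at ωB97M-V/def2-TZVP the ranking comes out the same in 201, opposite in none, too close to call in 10; this pair was itself counted for the class.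

If a further pair from the class is to be judged, take the difference at ωB97M-V/def2-TZVP to be its value at M06-2X/def2-TZVP: within 0.4 kcal/mol of that value eight times out of ten; in 201 of the 211 ranked pairs the lower member stays the same; a difference changes by 0.2 kcal/mol in the median, a reaction energy on its own shifts by 3.7 kcal/mol: at least twice as much; agreement between the two settings is counted; the accuracy of either level is a separate matter.

The rule holds exactly here: the difference is the same to the tenth at both settings; at M06-2X/def2-TZVP as at ωB97M-V/def2-TZVP, the lower reaction energy belongs to the dimethylcarbamoyl member.

How often such an estimate holds was counted on some computed cases of the class; for further cases it may hold less often.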